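`COc1ccccc1[C:3]#[N+:9][N-:8][C:4](C)=[CH2:1]>>COc1ccccc1[C:3]1=[N:9][N:8]=[C:4](C)[CH2:1]1`

`C[C:4](=[CH2:1])[N-:8][N+:9]#[C:3]c1cccc(F)c1>>C[C:4]1=[N:8][N:9]=[C:3](c2cccc(F)c2)[CH2:1]1`

As drawn, from left to right, either reaction is a 1,5-electrocyclisation of an N-vinyl nitrile imine.

The single change between the two structures is the aryl ring on C3: the 2-methoxyphenyl member carries a methoxy group on the ring carbon ortho to the attachment point, and the 3-fluorophenyl member carries a fluorine on the ring carbon meta to it. The ring is bonded directly to C3, an atom that gains a bond, while the methoxy group and the fluorine each stand on a ring carbon outside the reacting atoms. Each reactant is an open chain of five atoms: C3, N9, N8, C4 and C1. C3 is triply bonded to N9, which bears a formal positive charge; N8 bears a formal negative charge and is singly bonded to N9 and to C4; C4 carries a methyl group and is doubly bonded to the methylene end C1. In both members C3-C1 forms and closes the ring. In the same step C3-N9 drops to a double bond, N8-C4 rises to a double bond and C4-C1 drops to a single bond. Each product is a neutral five-membered ring holding two adjacent nitrogen atoms and one methylene group, flanked by the carbon with the methyl group and the carbon with the aryl ring.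

Two barriers that lie 1.0 kcal/mol or less apart count as too close to call; either member's barrier starts from the reactant at its lowest located minimum; each structure is optimised at B3LYP-D3(BJ)/def2-SVP, and the harmonic frequencies are computed on it at the same level; every barrier below is computed at B3LYP-D3(BJ)/def2-SVP in the gas phase; a free energy here means 298.15 K and an ideal gas at 1 atm for every molecule.

In electronic energy the barrier is 19.5 kcal/mol for the 2-methoxyphenyl member and 17.2 kcal/mol for the 3-fluorophenyl member: the 3-fluorophenyl member has the lower barrier, by 2.3 kcal/mol.

The 2-methoxyphenyl member's barrier stands at 19.4 kcal/mol and the 3-fluorophenyl member's at 17.9 kcal/mol in free energy; the 3-fluorophenyl member's is the lower by 1.5 kcal/mol.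

Between electronic energy and free energy the two barriers move by -0.1 kcal/mol (the 2-methoxyphenyl member) and +0.7 kcal/mol (the 3-fluorophenyl member); with its sign, as the 3-fluorophenyl member's barrier less the 2-methoxyphenyl member's, the gap reads -2.3 kcal/mol and then -1.5 kcal/mol: a move of 0.8 kcal/mol.

Over 86 counted pairs, made of 59 reactions of this class, 0.7 kcal/mol is the median size of a barrier's move and 0.4 kcal/mol that of a gap's; eight of ten gaps move by 0.6 kcal/mol or less; 41 of the pairs have a gap that is called in electronic energy: in free energy the order is kept in 30 of these, turned round in none and too close to call in 11; the count takes in this pair too.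

Should a further pair of this class come up, the gap in free energy is estimated as the gap in electronic energy, plus or minus 0.6 kcal/mol in eight cases of ten; a single barrier moves further, though by less than twice as much: 0.7 kcal/mol in the median against 0.4 kcal/mol; the 0.6 kcal/mol comes from the spread of the gaps' moves and says nothing of the error of the harmonic treatment.

The gap of this pair moves by 0.8 kcal/mol, which lies beyond the 0.6 kcal/mol that covers eight cases of ten; the order of the two holds, with the 3-fluorophenyl member the lower in electronic energy as in free energy.

How often such an estimate holds was counted on some computed cases of the class; for further cases it may hold less often.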